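`O=[N+]([O-])c1ccc([C@H:5]2[CH:7]=[C:3](C(F)(F)F)[O:2]2)cc1`

Structures first. The molecule on the left holds a four-membered ring of one oxygen and three carbons. O2 sits in that ring and links C3 to C5. C3 carries a trifluoromethyl group and a double bond to C7. C7 carries one hydrogen and a single bond to C5. C5 carries one hydrogen and a benzene ring, and that benzene ring has a nitro group para to C5.

The step as drawn is `O=[N+]([O-])c1ccc([C@H:5]2[CH:7]=[C:3](C(F)(F)F)[O:2]2)cc1>>O=[N+]([O-])c1ccc(/[CH:5]=[CH:7]/[C:3](C(F)(F)F)=[O:2])cc1`. The step drawn here, read from left to right, is a four-electron ring opening of a 2H-oxete.

Reading across the arrow, O2-C5 breaks. C3-C7 drops to a single bond. C7-C5 rises to a double bond. O2-C3 rises to a double bond. On the right O2 is a carbonyl oxygen on C3, and C3 keeps its trifluoromethyl group. C5 keeps its hydrogen and its benzene ring, and C7 keeps its hydrogen. The four-membered ring is gone from the right-hand side.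

Two things stay open for me: where the transition state lies, and how high it stands. I want numbers for both, and I fix the setting for them now. The setting, unless another is named: electronic energy, B3LYP-D3(BJ)/def2-SVP, the gas phase; a barrier is measured from the minimum at the reactant end of the path. Bond orders are Wiberg bond orders in the IAO basis.

What does O2-C5 look like partway along the stretch where the bonds change? 49% into the stretch of the path in which the bonds change, the electronic energy at B3LYP-D3(BJ)/def2-SVP in the gas phase stands at 17.2 kcal/mol above the minimum at the reactant end of the path; O2-C5 is 1.93 Å long (bond order 0.56).

Where does the transition state lie? The transition state comes at 56% of the stretch of the path in which the bonds change. What does the climb to it cost? The calculation gives a barrier of 17.5 kcal/mol at B3LYP-D3(BJ)/def2-SVP in the gas phase, in electronic energy, above the minimum at the reactant end of the path. Beside it stands a barrier of 21.6 kcal/mol at ωB97M-V/def2-TZVP//B3LYP-D3(BJ)/def2-SVP in the gas phase, in electronic energy, above the minimum at the reactant end of the path. How far has the bond change come at that saddle point? Judged by how far the bond change has come at the transition state, 49% (under 40% early, over 60% late), the transition state is central; the per cent of the stretch says where it lies on the way, which is another measure. The path has a single stage.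

How long is O2-C5 on the other side of the transition state? 97% into the stretch of the path in which the bonds change, the electronic energy at B3LYP-D3(BJ)/def2-SVP in the gas phase stands at 5.3 kcal/mol above the minimum at the reactant end of the path; O2-C5 is 2.29 Å long (bond order 0.12). At 97% of that stretch the path is not yet at its end: the energy there lies 37.5 kcal/mol above the minimum at the product end of the path. The step comes with a reaction energy of -32.2 kcal/mol at B3LYP-D3(BJ)/def2-SVP in the gas phase, in electronic energy, between the minima at the two ends of the path.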